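Which bonds change between the labelled atoms in `CCC/C(C)=[C:6]1\[CH2:4][C:7](=O)[O:8]1>>CCCC(C)=[C:6]=[O:8].O=[C:7]=[CH2:4]`, and what barrier does this step have? C6 carries a double bond out of the ring to a carbon that bears a methyl group and a propyl group. C4 is a methylene carbon with two hydrogens, and C7 carries a carbonyl oxygen. As drawn, from left to right, this step is a [2+2] cycloreversion of a 4-alkylidene beta-lactone to two ketenes. The reactant `CCC/C(C)=[C:6]1\[CH2:4][C:7](=O)[O:8]1` holds a four-membered ring of three carbons and one oxygen. Going round it, C6 is bonded to C4, C4 to C7, C7 to O8, and O8 links back to C6. C7, its carbonyl oxygen and O8 make up an ester group inside the ring. C4 stands between the alkene carbon C6 and the carbonyl carbon C7. C6 has no hydrogen: its three neighbours are C4, O8 and the carbon with the methyl and propyl groups. Neither alkyl group stands on a ring atom; both are one atom out from C6.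

Two ring bonds break, C4-C6 and C7-O8, and these two share no atom. The remaining two ring bonds stay in place: C4-C7 rises to a double bond and O8-C6 rises to a double bond. The carbonyl bond on C7 and the double bond from C6 out of the ring stand unchanged as drawn. In `CCCC(C)=[C:6]=[O:8]`, C6 now bears double bonds to O8 and to the carbon with the methyl and propyl groups. In `[CH2:4]=[C:7]=O`, C7 bears double bonds to C4 and to its carbonyl oxygen, and C4 keeps its two hydrogens.

Barriers from the reactant at its lowest located minimum, in electronic energy, in the gas phase, on geometries optimised at B3LYP-D3(BJ)/def2-SVP. This step's barrier reads 52.0 kcal/mol at B3LYP-D3(BJ)/def2-SVP and 47.7 kcal/mol at B3LYP-D3(BJ)/def2-TZVP, a move by -4.3 kcal/mol. For that change the class's median is -4.1 kcal/mol over 55 steps computed alike; eight of ten lie between -4.4 kcal/mol and -3.4 kcal/mol; this step lies inside that span. The barrier at B3LYP-D3(BJ)/def2-SVP with the class's median added came within 0.7 kcal/mol of the barrier at B3LYP-D3(BJ)/def2-TZVP in eight of ten or more of these steps: allow for as much on a next step of the class. For this step too the sum came within the allowance: 47.9 kcal/mol, 0.2 kcal/mol from its barrier at B3LYP-D3(BJ)/def2-TZVP; with nothing added the two barriers lie 4.3 kcal/mol apart; this step is itself among the 55 steps counted. With the geometries unchanged, a better level, ωB97M-V/def2-TZVP, gives this step a barrier of 54.8 kcal/mol.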